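Question: for the step `C=[C:8]([C:5](C)=O)/[C:3](N)=[N:7]/C>>C=[C:8]=[C:3](N)[N:7](C)[C:5](C)=O`, how far and which way is the barrier corrected, and what margin belongs on a further step of the same class? At the saddle point the reacting atoms C3, N7, C5 and C8 form a ring of four atoms, and every bond that changes lies in that ring. The class of this step gathers steps that start from one molecule, drawn from a public data set and recomputed at one level, in each of which, as here, a carbon-nitrogen bond forms, a carbon-carbon bond breaks, a carbon-carbon single bond becomes a double bond and a carbon-nitrogen double bond becomes a single bond. Membership goes by the changing bonds and by which of them share an atom, not by what else the molecule bears; the largest member has 10 non-hydrogen atoms. The reactant `C=[C:8]([C:5](C)=O)/[C:3](N)=[N:7]/C` is an amidine. C3 bears an amino group, is joined to C8 and carries a double bond to N7, and N7 bears a methyl group. C8 carries a double bond to a methylene end and a single bond to C5. C5 is the carbonyl carbon of an acetyl group, with its oxygen and a methyl group. C5-N7 forms and C5-C8 breaks, which moves the acetyl group from C8 to N7. C3-C8 rises to a double bond, and C3-N7 drops to a single bond. What is new in the product `C=[C:8]=[C:3](N)[N:7](C)[C:5](C)=O` is an allene unit, with C8 double-bonded to the methylene end and to C3, and an amide unit, with C5 now bonded to N7. C3 now bears the amino group and N7 through single bonds. Measured from the minimum at the reactant end of the path, the two barriers share one level, B3LYP-D3(BJ)/def2-SVP in the gas phase, which also gave geometries and harmonic frequencies; in this class one molecule passes through the saddle point. At absolute zero the vibrations still hold energy, the zero-point energy; its change up to the saddle point corrects the electronic barrier. This step's barrier goes from 42.2 kcal/mol in electronic energy to 40.8 kcal/mol with zero-point energy: by -1.4 kcal/mol. 281 steps of the class are counted: their median correction is -2.1 kcal/mol, and four of five run from -3.2 kcal/mol to -1.4 kcal/mol; this step's correction lies at the upper end of that range. With 2.1 kcal/mol taken off, the electronic barrier met the barrier with zero-point energy within 1.1 kcal/mol in at least four of five counted steps; the same serves for a further step of the class. Checked on this step itself: 40.1 kcal/mol from the rule, 40.8 kcal/mol from the calculation, a distance of 0.7 kcal/mol, inside the margin.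

How often such an estimate holds was counted on some computed cases of the class; for further cases it may hold less often.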